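Which groups sit on the reacting atoms in `C1COC([C:8]#[N+:9][S-:3])O1.CC(C)(C)[C:7]#[CH:5]>>CC(C)(C)[c:7]1[s:3][n:9][c:8](C2OCCO2)[cH:5]1`?

The sulfur-bearing molecule is a nitrile sulfide, a chain of three atoms running C8, N9, S3. C8 is triple-bonded to N9, N9 bears a formal positive charge, and S3, at the end of the chain, bears a formal negative charge. On C8 sits the carbon that stands between the two oxygens of a dioxolane ring, a ring of five atoms that the arrow leaves as drawn. In the other molecule, C5 and C7 are the two ends of a carbon-carbon triple bond: C5 carries a hydrogen, and C7 carries a tert-butyl group.

Which atoms end up bonded to which? The product, `CC(C)(C)[c:7]1[cH:5][c:8](C2OCCO2)[n:9][s:3]1`, is an isothiazole, a ring of five atoms that runs S3, N9, C8, C5, C7 and back to S3. The two ends of the chain have each taken one alkyne carbon: C8-C5 forms and S3-C7 forms. Two bonds form, and no bond breaks as drawn.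

Where do the groups land? The tert-butyl group stays on C7, which is now the ring neighbour of S3. The hydrogen stays on C5, the ring atom between C7 and C8. The dioxolane ring stays on C8, the ring neighbour of N9. The formal charges on N9 and S3 are absent from the product as drawn.

How high is the barrier on the way from the two molecules to this ring?

No structure was relaxed in a solvent: each number there rests on single points at the gas-phase geometries and is set against the gas phase; energies are electronic, at B3LYP-D3(BJ)/def2-SVP, the barrier counted from the complex of the two partners; 0.5 kcal/mol or less counts as about the same. For this step the calculation finds a barrier of 11.6 kcal/mol in the gas phase.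

In acetonitrile the conductor-like model raises the barrier by 0.7 kcal/mol and SMD raises it by 1.1 kcal/mol. In toluene the conductor-like model raises the barrier by 0.3 kcal/mol and SMD raises it by 0.7 kcal/mol: the first counts as about the same as in the gas phase. In the conductor-like model the barrier comes out about the same in acetonitrile and in toluene: 0.4 kcal/mol apart.

Charges are IAO charges. The labelled atoms are S3, N9 and C8 of the nitrile sulfide and C5 and C7 of the alkyne: C8-C5 and S3-C7 form, and C8-N9 and C5-C7, triple as drawn in the reactants, are ring bonds in the product. Signs aside, the labelled atoms bear about as much charge at the transition state as at the reactant end of the path. In every 100 steps computed alike whose labelled atoms bear about as much charge, signs aside, at the transition state, acetonitrile in the conductor-like model lowers the barrier in 48, raises it in 17 and leaves it about the same in 35: this step belongs to the 17 with the higher barrier; in SMD acetonitrile raises this step's barrier.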